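`C[C:4](=[O:1])[O:3][CH2:6][CH2:7]c1ccc(Br)cc1`

Look at what sits around the reacting atoms. C4 carries a methyl group, a double bond to O1 and a single bond to O3. O3 is joined to the methylene carbon C6, and C6 is joined to C7, which bears H7 and a bromophenyl ring. Here is the reaction as drawn, so you can check each link: `C[C:4](=[O:1])[O:3][CH2:6][CH2:7]c1ccc(Br)cc1>>C[C:4]([OH:1])=[O:3].Brc1ccc([CH:7]=[CH2:6])cc1`.

As drawn, from left to right, this step is an ester pyrolysis (syn elimination of an acid from a carboxylic or carbonic ester).

What has to change? You can read that off the drawing: H7-O1 forms, H7-C7 breaks and C6-O3 breaks. C4-O1 drops to a single bond, O3-C4 rises to a double bond, and C7-C6 rises to a double bond. Count the atoms that take part, C4, O1, H7, C7, C6 and O3, and you have the ring of six at the transition state.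

What should you think before any calculation? From these structures one would expect a single saddle point to carry the whole event in one continuous stage. The forecaster reasoned that H7-O1 should change before C6-O3 because the hydrogen would move fast and the carbon-oxygen bond would be the more reluctant partner. The forecaster argued that the transition state should sit central because all the atoms would need to move substantially before the energy turned over. The forecaster judged that the partial breaking of two strong bonds would govern the barrier, and it expected a value in keeping with related gas-phase eliminations.

Now walk along the path with the calculation in hand. For everything that comes next, the level is B3LYP-D3(BJ)/def2-SVP in the gas phase and the energies are given in electronic energy, unless something else is named; a barrier is counted from the minimum at the reactant end of the path. Bond orders are Wiberg bond orders in the IAO basis.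

Keep your eye on H7-O1 and C6-O3: 24% into the stretch of the path in which the bonds change, the electronic energy at B3LYP-D3(BJ)/def2-SVP in the gas phase stands at 27.6 kcal/mol above the minimum at the reactant end of the path; H7-O1 is 1.63 Å long (bond order 0.09), H7-C7 is 1.10 Å long (0.79), C6-O3 is 1.72 Å long (0.78).

Where does the transition state lie? The transition state comes at 50% of the stretch of the path in which the bonds change. The blind forecast that the transition state would be central holds: the three forming and breaking bonds have made 54% of their change in bond order at the transition state, on average: by that measure (under 40% early, over 60% late) it is central; where it lies on the way, in per cent of the stretch, is another measure.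

How high is that point? The calculation arrives at a 48.0 kcal/mol barrier in electronic energy above the minimum at the reactant end of the path at ωB97M-V/def2-TZVP//B3LYP-D3(BJ)/def2-SVP in the gas phase. Beside it stands a 43.8 kcal/mol barrier in electronic energy above the minimum at the reactant end of the path at B3LYP-D3(BJ)/def2-SVP in the gas phase. The blind forecast of 44.0 kcal/mol for the barrier in electronic energy above the minimum at the reactant end of the path at B3LYP-D3(BJ)/def2-SVP in the gas phase was 0.2 kcal/mol too high, which counts as a hit.

Do H7-O1 and C6-O3 change together or one after the other? The blind forecast that H7-O1 would change before C6-O3 along the path stays open: the calculation does not settle it. On the shape of the path, the forecast that the path would run in one stage holds: the path has a single stage.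

Then look at H7-C7 and C6-O3 once more: 94% into the stretch of the path in which the bonds change, the electronic energy at B3LYP-D3(BJ)/def2-SVP in the gas phase stands at 25.0 kcal/mol above the minimum at the reactant end of the path; H7-O1 is 0.98 Å long (bond order 0.76), H7-C7 is 1.86 Å long (0.06), C6-O3 is 2.20 Å long (0.09). The point at 94% of that stretch is not the path's end: its energy stands 17.3 kcal/mol above the minimum at the product end of the path. The step comes with a reaction energy of 7.7 kcal/mol in electronic energy between the minima at the two ends of the path at B3LYP-D3(BJ)/def2-SVP in the gas phase.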